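`Cc1cccc([C:8]#[N+:1][S-:7])c1.C[C:6]#[CH:3]>>Cc1cccc(-[c:8]2[n:1][s:7][cH:3][c:6]2C)c1`

`Cc1cccc([C:8]#[N+:1][S-:7])c1.CO[C:6]#[CH:3]>>CO[c:6]1[c:8](-c2cccc(C)c2)[n:1][s:7][cH:3]1`

Read from left to right, both reactions drawn here are of one class: each is a 1,3-dipolar cycloaddition of a nitrile sulfide to an alkyne.

One change separates the two structures: on C6 of the alkyne, the methyl member carries a methyl group and the methoxy member a methoxy group, bound through its oxygen. That group sits directly on a reacting atom: C6 is one end of a new bond. The rest is drawn alike. The nitrile sulfide in both is `Cc1cccc([C:8]#[N+:1][S-:7])c1`, a chain of C8, N1 and S7 with a triple bond C8-N1, a positive charge on N1 and a negative charge on S7. C8 carries an aryl ring with a methyl group of its own, meta to C8, and that ring stays untouched. The alkynes are propyne, `[CH:3]#[C:6]C`, and methoxyacetylene, `[CH:3]#[C:6]OC`; in each, C3 is the terminal carbon and bears hydrogen. Two bonds form: C8-C6 and S7-C3. None breaks as drawn; C8-N1 and C6-C3, triple in the reactants, stay on as bonds of the new ring. Each product is an isothiazole, a five-membered ring of one sulfur, one nitrogen and three carbons. The methyl member gives `Cc1cccc(-[c:8]2[n:1][s:7][cH:3][c:6]2C)c1`, the methoxy member `CO[c:6]1[cH:3][s:7][n:1][c:8]1-c1cccc(C)c1`; in each the ring runs S7, N1, C8, C6, C3.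

Which barrier is the lower is said only for gaps over 1.0 kcal/mol; no structure is optimised anew in the solvent model: the geometries are the gas-phase ones; the zero of both barriers is the separated molecules; all barriers here are electronic energies from one level, B3LYP-D3(BJ)/def2-SVP. For the methyl member the barrier in the gas phase is 10.1 kcal/mol, for the methoxy member it is 8.5 kcal/mol: the methoxy member has the lower barrier, by 1.6 kcal/mol. In a conductor-like polarizable continuum model of acetonitrile one finds a barrier of 12.5 kcal/mol for the methyl member and of 11.7 kcal/mol for the methoxy member; at 0.8 kcal/mol apart the two are too close to call. From the gas phase to the conductor-like model of acetonitrile the methyl member's barrier moves by +2.4 kcal/mol and the methoxy member's by +3.2 kcal/mol; the methoxy member's barrier less the methyl member's makes a gap of -1.6 kcal/mol before the change and of -0.8 kcal/mol after, a move of 0.8 kcal/mol. Over 343 counted pairs, made of 273 reactions of this class, a barrier's move has a median size of 2.4 kcal/mol, a gap's move one of 0.2 kcal/mol, and eight of ten gaps move by no more than 0.6 kcal/mol; the order that is called in the gas phase, in 116 pairs, stands in the conductor-like model of acetonitrile in 87, is turned round in none and is too close to call in 29; the count takes in this pair too. When a further pair of the class is taken up, what the gap is in the gas phase serves as the estimate in the conductor-like model of acetonitrile, and eight of ten stay within 0.6 kcal/mol of that; a single barrier is another matter: its median move, 2.4 kcal/mol, is at least twice the gap's, 0.2 kcal/mol; how true the continuum model is lies outside these numbers. This pair's gap moves by 0.8 kcal/mol, beyond the allowance of 0.6 kcal/mol; the order of the two is called in the gas phase and too close to call in the conductor-like model of acetonitrile.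

How often such an estimate holds was counted on some computed cases of the class; for further cases it may hold less often.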